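The bonds to be made and broken are read from the reaction as drawn: `COC(=O)[C:3]1=[C:9](Br)[C@@H:7]2CC[C@H:6]1[C:1]2=[O:2]>>COC(=O)[C:3]1=[CH:6]CC[CH:7]=[C:9]1Br.[C-:1]#[O+:2]`. As drawn, from left to right, this step is a cheletropic loss of carbon monoxide from a cyclic ketone to a diene. The reactant is a bridged bicyclic ketone with a skeleton of seven carbon atoms. Three bridges link the bridgehead carbons C6 and C7. One bridge is the two-carbon unit C3 and C9, joined by a double bond. The second is a pair of methylene carbons. The third is the single carbonyl carbon C1, which is bonded to C6 and C7 and doubly bonded to O2. C6 and C7 each bear one hydrogen atom. C3 is bonded to C6 and bears the methyl ester group through the ester's carbonyl carbon. C9 is bonded to C7 and bears the bromine atom. C1 has no substituent beyond O2, C6 and C7. Two single bonds have to break, C7-C1 and C6-C1, and these are the two links that hold the carbonyl bridge in the bicycle. No bond appears between atoms that are unbonded in the reactant; the other changes are changes of bond order. C1 and O2 end up as free carbon monoxide, in which C1-O2 rises to a triple bond. The product is a six-membered carbocycle with two conjugated double bonds: C3-C6 rises to a double bond, C7-C9 rises to a double bond, and C9-C3 drops to a single bond. Its two methylene carbons stay as drawn in the reactant. Counted from the reactant at its lowest located minimum: electronic energies, gas phase, geometries from B3LYP-D3(BJ)/def2-SVP throughout. At M06-2X/def2-TZVP this step's barrier is 35.6 kcal/mol, at ωB97M-V/def2-TZVP 38.0 kcal/mol: a move by +2.4 kcal/mol. Its class, 378 steps computed alike, has a median of +2.4 kcal/mol for that change, with eight of ten from +2.0 kcal/mol to +2.7 kcal/mol: this step lies inside that span. For a next step of this class computed alike: add the class's median to the barrier at M06-2X/def2-TZVP and allow for 0.4 kcal/mol: so near the sum came to the barrier at ωB97M-V/def2-TZVP in eight of ten or more of these steps. On this step itself 35.6 kcal/mol with the median added gives 38.0 kcal/mol, 0.0 kcal/mol from the 38.0 kcal/mol at ωB97M-V/def2-TZVP: within that allowance.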